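I start with what is drawn. The first molecule is `Clc1ccc(/[CH:4]=[S+:1]/[O-:7])cc1`. C4 carries one hydrogen and the chlorophenyl ring. C4 is doubly bonded to S1, and S1 holds O7. S1 bears a formal plus charge and O7 a formal minus charge. The second molecule is `CS[C:6]#[C:3]C`. C6 carries the methylthio group, C3 carries a methyl group, and a triple bond joins C6 and C3.

C4 and O7 are the two ends that must reach the triple bond. Two bonds form in each case, and I see exactly two ways to pair the atoms. In the first way, C4-C6 forms and O7-C3 forms, giving `CS[C:6]1=[C:3](C)[O:7][S:1][C@@H:4]1c1ccc(Cl)cc1`. That is the methylthio-bearing carbon at carbon path. In the second way, C4-C3 forms and O7-C6 forms, giving `CS[C:6]1=[C:3](C)[C@H:4](c2ccc(Cl)cc2)[S:1][O:7]1`. That is the methylthio-bearing carbon at oxygen path. Each drawn product has a ring of five atoms: C4, S1, O7, C3 and C6. In both, C4-S1 drops to a single bond and C6-C3 drops to a double bond. The aryl-bearing C4 ends up beside the methylthio-bearing carbon in the first product and beside the methyl-bearing carbon in the second.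

What would the structures alone lead someone to expect? The forecaster reasoned that C4 would be the electron-poor end and O7 the electron-rich end. The forecaster reasoned that the sulfur lone pair of the methylthio group would push density into the triple bond. It reasoned that C3 would then be the nucleophilic terminus. It argued that pairing C3 with C4 should leave O7 to close onto C6. A partial positive charge on C6 should be well accommodated by the methylthio sulfur. The forecaster judged that the other pairing would set C6 against electron-poor C4, but here mistook C6 for the electron-rich end of the triple bond, which by π donation from the methylthio sulfur is C3. That pairing should also leave positive character on C3 with only a methyl group to help. The forecaster expected that the methylthio-bearing carbon at oxygen path would have the lower barrier by a clear margin.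

Unless something else is named, an energy here is an electronic energy at ωB97M-V/def2-TZVP on geometries from B3LYP-D3(BJ)/def2-SVP in the gas phase, and a barrier is counted from the separated molecules. The blind forecast that the methylthio-bearing carbon at oxygen path would have the lower barrier does not hold: the barrier in electronic energy above the separated molecules at ωB97M-V/def2-TZVP//B3LYP-D3(BJ)/def2-SVP in the gas phase on the methylthio-bearing carbon at oxygen path, 17.6 kcal/mol, is higher than that on the methylthio-bearing carbon at carbon path, 16.4 kcal/mol. The size of the gap comes next: the blind forecast of 3.0 kcal/mol for the gap by which the methylthio-bearing carbon at oxygen path would lie below the other, both barriers taken in electronic energy above the separated molecules at ωB97M-V/def2-TZVP//B3LYP-D3(BJ)/def2-SVP in the gas phase, came out 4.2 kcal/mol too large.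

Now I write the gap itself down. The barrier in electronic energy above the separated molecules at ωB97M-V/def2-TZVP//B3LYP-D3(BJ)/def2-SVP in the gas phase of the methylthio-bearing carbon at carbon path lies 1.2 kcal/mol below that of the methylthio-bearing carbon at oxygen path. Between these two, the methylthio-bearing carbon at carbon path is favoured over the methylthio-bearing carbon at oxygen path, of the paths computed.

I also want the barriers at the level that supplied the geometries. The barrier in electronic energy above the separated molecules at B3LYP-D3(BJ)/def2-SVP in the gas phase on the methylthio-bearing carbon at oxygen path, 6.3 kcal/mol, and that on the methylthio-bearing carbon at carbon path, 7.0 kcal/mol, are about the same. Only a minority of the levels tried name this same path, and the verdict belongs to the level named with the gap.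

Next I look at the two product sides. The reaction energy in electronic energy between the separate, relaxed molecules of the two sides at ωB97M-V/def2-TZVP//B3LYP-D3(BJ)/def2-SVP in the gas phase on the methylthio-bearing carbon at oxygen path, -51.9 kcal/mol, is higher than that on the methylthio-bearing carbon at carbon path, -55.4 kcal/mol.

I leave the energies and go to the saddle points. What do they share, and where do they part? At the transition state of each path the reacting atoms form a ring of five atoms. By bond order is meant the Wiberg bond order in the IAO basis, by charge the IAO charge, at B3LYP-D3(BJ)/def2-SVP. The transition state is early in both paths. The two paths are about the same in the mean share of their change in bond order that the two forming bonds have made and the charge on C4, all at the transition state.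

Now the two forming bonds, one path at a time. C4-C6 and O7-C3 are about equally far along at the transition state of the methylthio-bearing carbon at carbon path. At the transition state of the methylthio-bearing carbon at oxygen path, O7-C6 is less advanced than C4-C3. I put one number on that contrast. The synchronicity at the transition state of the methylthio-bearing carbon at carbon path, 0.92, is larger than that at the transition state of the methylthio-bearing carbon at oxygen path, 0.55.

Then the charges, starting with the two carbons of the former triple bond. On this pair I find -0.27 e on C6 at the transition state of the methylthio-bearing carbon at carbon path and 0.03 e on C3. The other path shows -0.18 e on C6 at the transition state of the methylthio-bearing carbon at oxygen path and -0.05 e on C3.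

One atom remains, the oxygen. The charge on O7 at the transition state of the methylthio-bearing carbon at oxygen path, -0.78 e, is more negative than that at the transition state of the methylthio-bearing carbon at carbon path, -0.71 e. Does the charge on O7 at the transition state go with the barrier?

In this pair the lower barrier in electronic energy above the separated molecules at ωB97M-V/def2-TZVP//B3LYP-D3(BJ)/def2-SVP in the gas phase goes with the less negative charge on O7 at the transition state.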